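At the reactant end of the path the two molecules stand as drawn, and every bond is still a bond of the left-hand side: `COC(=O)[N-:1][N+:6](C)=[CH2:4].CNC(=O)[CH:9]=[CH2:2]>>CNC(=O)[C@@H:9]1[N:1](C(=O)OC)[N:6](C)[CH2:4][CH2:2]1`. The step drawn here, read from left to right, is a 1,3-dipolar cycloaddition of an azomethine imine to an alkene.

The molecule on the left is built around a chain of three atoms, N1, N6 and C4. N1 bears the negative formal charge and the methoxycarbonyl group. N6 bears the positive formal charge and a methyl group, and it is joined by a double bond to the methylene carbon C4. The other molecule has a double bond between C9 and the terminal carbon C2, and C9 carries the methylcarbamoyl group. Two bonds form: C4-C2 joins the two carbon ends, and N1-C9 joins the nitrogen end to the substituted alkene carbon. C4-N6 and C2-C9 each drop to a single bond. The methoxycarbonyl group, the methyl group on N6 and the methylcarbamoyl group all stay in place. The drawn product holds one five-membered ring, made of three carbons and two nitrogens, and C9 is its one new stereocentre.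

The atoms to look at are the two pairs that become bonded, C4 with C2 and N1 with C9. For all that comes, energies are given in electronic energy at B3LYP-D3(BJ)/def2-SVP in the gas phase and a barrier is counted from the complex of the two partners, unless something else is named, and by bond order is meant the Wiberg bond order in the IAO basis, by charge the IAO charge. How far apart do these pairs stand as the stretch in which the bonds change opens, and at what energy? 1% of the way along the stretch of the path in which the bonds change, the electronic energy at B3LYP-D3(BJ)/def2-SVP in the gas phase lies 1.5 kcal/mol above the complex of the two partners; C4-C2 measures 2.76 Å (bond order 0.08), N1-C9 measures 2.59 Å (0.07).

Where on this stretch does the transition state lie? The transition state comes at 36% of the stretch of the path in which the bonds change. And how far have the bond changes come there? Judged by how far the bond changes have come at the transition state, 28% on average (under 40% early, over 60% late), the transition state is early; the per cent of the stretch says where it lies on the way, which is another measure. Along the path the bonds change in one stage. The transition state has the endo shape, and in it the carbonyl of the methylcarbamoyl group lies s-cis to the reacting C2-C9 double bond.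

How high does that transition state stand? The calculation finds a barrier of 5.2 kcal/mol in electronic energy above the complex of the two partners at B3LYP-D3(BJ)/def2-SVP in the gas phase. Beside it stands a barrier of 9.0 kcal/mol in electronic energy above the complex of the two partners at ωB97M-V/def2-TZVP//B3LYP-D3(BJ)/def2-SVP in the gas phase.

Which lengths do C4-C2 and N1-C9 reach on the far side of the transition state, and what is the energy there? 76% of the way along the stretch of the path in which the bonds change, the electronic energy at B3LYP-D3(BJ)/def2-SVP in the gas phase lies 14.1 kcal/mol below the complex of the two partners; C4-C2 measures 1.63 Å (bond order 0.91), N1-C9 measures 1.97 Å (0.63). The point at 76% of that stretch is not the path's end: its energy stands 30.3 kcal/mol above the minimum at the product end of the path. Across the step the calculation gives a reaction energy of -44.4 kcal/mol in electronic energy between the minima at the two ends of the path at B3LYP-D3(BJ)/def2-SVP in the gas phase.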